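Notes to self on this cycloaddition, orbitals before anything else. To fix the names, partner A is `[O-:4][N+:2]#[C:8]C1CC1`, which bears N2, O4 and C8, and partner B is `N#C/[CH:3]=[CH:9]/Cl`, which bears C3 and C9. Which partner hands electrons to which? The frontier levels come out as the HOMO of partner A at -6.5 eV at B3LYP-D3(BJ)/def2-SVP and the LUMO of partner B at -2.0 eV at B3LYP-D3(BJ)/def2-SVP. For the opposite pairing there are the HOMO of partner B at -7.7 eV at B3LYP-D3(BJ)/def2-SVP and the LUMO of partner A at 0.4 eV at B3LYP-D3(BJ)/def2-SVP. Set side by side, the gap from the HOMO of partner B to the LUMO of partner A at B3LYP-D3(BJ)/def2-SVP, 8.2 eV, is larger than the gap from the HOMO of partner A to the LUMO of partner B at B3LYP-D3(BJ)/def2-SVP, 4.6 eV.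

Now the drawn structures. Partner A carries a cyclopropyl group on C8, and its three reacting atoms run C8, N2, O4, with a formal plus on N2 and a formal minus on O4. Partner B is an alkene with a cyano group on C3 and a chlorine on C9. In the product C8-C3 forms and O4-C9 forms, so a five-membered ring closes. C3-C9 drops to a single bond, and the drawn triple bond C8-N2 becomes a double bond.

How close have the ends come at the saddle point? The optimised structure has 2.19 Å for C8-C3 and 2.18 Å for O4-C9 at the transition state. The reacting atoms form a ring of five atoms there. How much bonding is already in those contacts? A word on definitions: the charges are IAO charges and the bond orders are of Wiberg's kind, in the IAO basis, at B3LYP-D3(BJ)/def2-SVP. By that yardstick, the bond order of C8-C3 at the transition state, 0.30, and that of O4-C9, 0.28, are about the same. Where does this point lie between the two ends of the path? In the calculation, the two forming bonds have made 29% of their change in bond order on average at the transition state, and the transition state is early. Is there any intermediate stop on the way? Here the path has a single stage.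

Does charge really move in the direction the gaps point to? At the saddle point partner A has given up 0.06 e of charge at the transition state.

What does it cost to get there? Convention for energies: barriers are counted from the separated molecules; unless something else is named they are given in free energy (low modes after Grimme, 1 atm), in the gas phase, at PBE0-D3(BJ)/def2-SVP//B3LYP-D3(BJ)/def2-SVP. On the electronic side, the 19.9 kcal/mol of electronic energy to distort partner A, the 6.2 kcal/mol of electronic energy to distort partner B and the electronic interaction energy of -18.1 kcal/mol between them add up to the barrier of 8.0 kcal/mol in electronic energy above the separated molecules at B3LYP-D3(BJ)/def2-SVP in the gas phase. Which partner pays for the bending? Computed, the electronic distortion energy of partner B at B3LYP-D3(BJ)/def2-SVP in the gas phase, 6.2 kcal/mol, is smaller than that of partner A, 19.9 kcal/mol.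

How high is the climb once thermal terms are in? The result is a barrier of 21.8 kcal/mol in free energy (low modes after Grimme, 1 atm) above the separated molecules at PBE0-D3(BJ)/def2-SVP//B3LYP-D3(BJ)/def2-SVP in the gas phase. Where does the step end? It ends with a reaction energy of -28.9 kcal/mol in free energy (low modes after Grimme, 1 atm) between the separate, relaxed molecules of the two sides at PBE0-D3(BJ)/def2-SVP//B3LYP-D3(BJ)/def2-SVP in the gas phase.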